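Look first at the drawn reaction, class: `[C@@]1(CCC)(c2c(ccc(Cl)c2)NC(O1)=O)[C:7]#[CH:1].c1cc([N:8]=[N+:5]=[N-:9])ccc1OC>>c12ccc(Cl)cc1[C@@]([c:7]1[n:8]([n:5][n:9][cH:1]1)-c1ccc(OC)cc1)(OC(=O)N2)CCC`. On the left, C1 is the alkyne carbon that carries a hydrogen, and C7 is its partner, bonded to a ring carbon. That ring carbon also bears a propyl chain and the oxygen of a cyclic carbamate, and it is joined to a chlorinated benzene ring. In the anisyl azide, N8 is bonded to the methoxyphenyl ring, N5 is the central nitrogen and N9 is the terminal one. Compare the two sides and you can read off the new bonds: C1-N9 forms and C7-N8 forms. In kind, the step is a cycloaddition of an azide to a terminal alkyne that gives the 1,5-triazole.

What can you reason out from the drawing? The forecaster saw the structures, the changing bonds, the method and what was asked, and no number. The forecaster reasoned that alkyne and azide must both bend away from linearity, and it thought that this bending would be the main cost. The forecaster judged the alkyne to be only mildly activated by its neighbouring carbon. The electron-rich anisyl ring should make the azide a slightly better donor, and that should change the barrier only modestly.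

What should push the barrier up? The forecaster argued that the tertiary centre at C7 must approach N8 with its aryl ring, and it expected repulsion between those groups. It also expected the two partners to attract each other through their stacked rings and the carbamate hydrogen, and it reasoned that part of that attraction would be lost at the saddle point. The forecaster concluded that both factors would lift the barrier above the value for a plain alkyne and azide.

And the geometry? The forecaster expected the open carbon C1 to approach the exposed terminal N9 closely. It expected repulsion to hold C7-N8 farther out.

Now for the calculation, and first its frame: counting starts at the partners' complex, with gas-phase electronic energy. Structures and energies rest on a neural network potential named OrbMol v2. The potential stands in for ωB97M-V/def2-TZVPD. Energies and geometries both carry a correction from a small network taught on related steps at the potential's target DFT level.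

How high is the climb? This step has a barrier that comes to 29.2 kcal/mol. The blind guess of 26.0 kcal/mol for the barrier proved 3.2 kcal/mol too low. And the balance of the whole step? Here you find a -65.1 kcal/mol reaction energy from start to end of the path. The barrier starts from one conformer and arrangement of the partners, and a lower one is not ruled out.

Turn now to the bonds. Charges and Wiberg bond orders stem from GFN2-xTB. How far have the new bonds come at the transition state? You see C1-N9 with a bond order of 0.30 in the transition state and C7-N8 with a bond order of 0.23. Between the alkyne carbons the calculation yields C1-C7 with a bond order of 2.58. Inside the azide the same structure has N8-N5 with a bond order of 1.47 and N5-N9 with a bond order of 2.05.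

What about the distances? Take the product as your yardstick, with C1-N9 measuring 1.36 Å at the path's product end and C7-N8 measuring 1.36 Å in the path's last minimum. The optimised transition state has C1-N9 measuring 2.08 Å. The guess of 2.00 Å for C1-N9 was 0.08 Å too short. Its other new bond comes out with C7-N8 measuring 2.18 Å at the transition state. The forecast of 2.27 Å for C7-N8 turned out 0.09 Å too long.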